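The bond changes of `COC(=O)c1ccc([C@H:2]2[CH:8]=[CH:1][CH2:4]2)cc1>>COC(=O)c1ccc(/[CH:2]=[CH:8]\[CH:1]=[CH2:4])cc1` can be named by atom label: C2-C4 breaks, C2-C8 rises to a double bond, C1-C4 rises to a double bond, and C8-C1 drops to a single bond. Of these four bonds, C2-C4 is the one link that disappears; the other three join atoms that stay joined. The reactant is a cyclobutene, a four-membered carbon ring with one double bond, and one saturated carbon of that ring carries a benzene ring. The benzene ring bears the methyl ester group at the para position. In the labelled drawing, C2 is the ring carbon that holds the aryl group and one hydrogen, C4 is the methylene carbon, and C8 and C1 are the two alkene carbons, each with one hydrogen. C2 is bonded to C8 and C4, and C1 is bonded to C8 and C4, so the ring runs C2, C8, C1, C4 and back to C2. C2-C4 therefore lies across the ring from C8-C1, and its loss opens the ring. The product is an open chain of the same carbons, in the row C2, C8, C1, C4, with C4 as the terminal methylene group. Its two double bonds, C2-C8 and C1-C4, are joined through C8-C1, which makes the product a conjugated diene, and C2-C8 is also conjugated with the benzene ring. As drawn, the aryl group and C1 stand cis across C2-C8. C2 is a stereocentre in the reactant as drawn and an alkene carbon in the product. No hydrogen moves, so reactant and product are isomers, and the ester group takes no part in the list of bond changes. How high is the barrier to this ring opening?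

Energies are electronic, at B3LYP-D3(BJ)/def2-SVP; the barrier is counted from the minimum at the reactant end of the path; each number in a solvent rests on single points at the gas-phase geometries and is set against the gas phase; 0.5 kcal/mol or less counts as about the same. For the opening of the cyclobutene, the calculation gives a barrier of 34.8 kcal/mol in the gas phase. For acetonitrile, the conductor-like model lowers the barrier by 0.6 kcal/mol; SMD leaves it unchanged to the tenth of a kcal/mol: the second counts as about the same as in the gas phase. For toluene, the conductor-like model lowers the barrier by 0.3 kcal/mol; SMD raises it by 0.4 kcal/mol: both count as about the same as in the gas phase. In the conductor-like model the barrier comes out about the same in acetonitrile and in toluene: 0.3 kcal/mol apart. The charges are IAO charges. The labelled atoms are the ring carbons C2, C8, C1 and C4 of the reactant as drawn: at them C2-C4 breaks, C2-C8 and C1-C4 rise to double bonds, and C8-C1 drops to a single bond. Signs aside, the labelled atoms bear about as much charge at the transition state as at the reactant end of the path. Of every 100 steps computed alike whose labelled atoms bear about as much charge, signs aside, at the transition state, acetonitrile in the conductor-like model lowers the barrier in 51, leaves it about the same in 33 and raises it in 16: this step is one of the 51 with the lower barrier; in SMD acetonitrile leaves this step's barrier about the same.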